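`[F:9][C:3][F:5].CC(C)(c1ccccc1)[C:8]#[CH:2]>>CC(C)(c1ccccc1)[C:8]1=[CH:2][C:3]1([F:9])[F:5]`

`[F:9][C:3][F:5].CCCC(C)(C)[C:8]#[CH:2]>>CCCC(C)(C)[C:8]1=[CH:2][C:3]1([F:9])[F:5]`

Each of the two reactions drawn here, read from left to right, is an addition of a singlet carbene to an alkyne (a cyclopropene forms).

The single change between the two structures is one group: the phenyl member bears a phenyl ring where the propyl member bears an unbranched propyl chain. The rest of the drawing is common to both. The carbene in each is difluorocarbene, with its carbon C3 bonded to F9 and F5. The alkyne has a terminal triple bond between C2, which carries one hydrogen, and C8, which carries an unlabelled carbon. That unlabelled carbon also bears two methyl groups and the changed group. The changed group thus stands on the carbon next to C8, one atom removed from the reacting atoms, and none of its own bonds forms or breaks. In both reactions C3 becomes bonded to each alkyne carbon: C3-C2 and C3-C8 form. No bond of the drawing breaks. C2-C8, a triple bond in the alkyne, is a double bond in the product. Each product is a cyclopropene, a three-membered ring of C2, C3 and C8, with F9 and F5 on C3, the hydrogen on C2 and the substituted carbon on C8.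

A gap is called only where it is larger than 1.0 kcal/mol; the numbers compared are barriers at B3LYP-D3(BJ)/def2-SVP in the gas phase; the zero of both barriers is the separated molecules; one set of geometries, from B3LYP-D3(BJ)/def2-SVP, serves both kinds of energy, and the harmonic frequencies come from there too; the free energies are for 298.15 K, each molecule taken as an ideal gas at 1 atm; the free energy, unlike the electronic energy, counts that two separate molecules give up free motion to reach one saddle point. For the phenyl member the barrier in electronic energy is 5.7 kcal/mol, for the propyl member it is 4.1 kcal/mol; the gap is 1.6 kcal/mol, and the lower barrier is the propyl member's. The phenyl member comes to a barrier of 17.4 kcal/mol in free energy, the propyl member to one of 15.7 kcal/mol: the propyl member has the lower barrier, by 1.7 kcal/mol. The change from electronic energy to free energy moves the phenyl member's barrier by +11.7 kcal/mol and the propyl member's by +11.6 kcal/mol; the propyl member's barrier less the phenyl member's makes a gap of -1.6 kcal/mol before the change and of -1.7 kcal/mol after, a move of 0.1 kcal/mol. Among 84 counted pairs that 41 reactions of the class form, a single barrier moves by a median of 11.8 kcal/mol, the gap of a pair by a median of 0.2 kcal/mol, signs left aside; eight of ten gaps stay within 0.5 kcal/mol; taken over the 36 pairs whose gap is called in electronic energy: the same order in free energy in 33, the other order in none, too close to call in 3; this pair is one of those counted. When a further pair of the class is taken up, the gap in free energy is usually found within 0.5 kcal/mol of the gap in electronic energy; against a gap's 0.2 kcal/mol, a barrier's own median move is 11.8 kcal/mol: twice as much or more; none of these numbers says how accurate the harmonic treatment is. For this pair the gap's move is 0.1 kcal/mol: within the 0.5 kcal/mol that covers eight cases of ten; the propyl member has the lower barrier in electronic energy and in free energy alike: the order holds.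

How often such an estimate holds was counted on some computed cases of the class; for further cases it may hold less often.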